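`COC(=O)CC[C:3](=[O:2])[CH2:6][SiH3:9]>>COC(=O)CC[C:3]([O:2][SiH3:9])=[CH2:6]`

`c1ccc(C[C:3](=[O:2])[CH2:6][SiH3:9])nc1>>c1ccc(C[C:3]([O:2][SiH3:9])=[CH2:6])nc1`

As drawn, from left to right, either reaction is a 1,3-shift of a silyl group from carbon to oxygen.

The two structures differ in one group: the (methoxycarbonyl)methyl member has a methylene carbon bearing a methyl ester group, and the 2-pyridyl member has in its place a pyridine ring, joined through the ring carbon next to the nitrogen. In either molecule this group stands on an unlabelled methylene carbon, which is bonded to the carbonyl carbon C3. The group thus sits further off from the reacting atoms, one carbon away from C3, and its own atoms keep all their bonds. Each reactant is a ketone: C3 carries the carbonyl oxygen O2 and is also bonded to C6, a methylene carbon that holds the silyl group through Si9. In both reactions the Si9-O2 bond forms and the Si9-C6 bond breaks. C3-O2 drops to a single bond and C6-C3 rises to a double bond. Each product is a silyl enol ether: C6 is now a terminal methylene carbon, double-bonded to C3, and O2 links C3 to Si9.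

The two barriers have the same kind of zero: the reactant at its lowest located minimum; the numbers compared are barriers at B3LYP-D3(BJ)/def2-SVP in the gas phase; both kinds of energy rest on the geometries computed at B3LYP-D3(BJ)/def2-SVP, and the harmonic frequencies are computed there too; at 1.0 kcal/mol or less a gap counts as too close to call; 298.15 K and 1 atm, ideal gas, are the conditions of the free energies. For the (methoxycarbonyl)methyl member the barrier in electronic energy is 32.2 kcal/mol, for the 2-pyridyl member it is 33.7 kcal/mol; between the two lies a gap of 1.5 kcal/mol, the (methoxycarbonyl)methyl member being the lower. In free energy the calculation gives 32.6 kcal/mol for the (methoxycarbonyl)methyl member and 33.2 kcal/mol for the 2-pyridyl member; with 0.6 kcal/mol between the two, the barriers are too close to call. The barriers move by +0.4 kcal/mol for the (methoxycarbonyl)methyl member and by -0.5 kcal/mol for the 2-pyridyl member between electronic energy and free energy; with its sign, as the 2-pyridyl member's barrier less the (methoxycarbonyl)methyl member's, the gap reads +1.5 kcal/mol and then +0.6 kcal/mol: a move of 0.9 kcal/mol. With 196 pairs of 185 reactions of this class counted, barriers move by 0.4 kcal/mol in the median, gaps by 0.5 kcal/mol, each taken without its sign; in eight of ten pairs the gap moves by 0.9 kcal/mol at most; where the gap is called in electronic energy, in 127 pairs, the order holds in free energy in 105, turns in none and is too close to call in 22; this pair is among those counted. Where a further pair of the class comes in, the gap in electronic energy carries over to free energy as it is, within 0.9 kcal/mol in eight cases of ten; a barrier's own median move, 0.4 kcal/mol, does not exceed a gap's 0.5 kcal/mol; the 0.9 kcal/mol comes from the spread of the gaps' moves and says nothing of the error of the harmonic treatment. This pair's own move of the gap, 0.9 kcal/mol, lies within the 0.9 kcal/mol that covers eight cases of ten; the pair's order, called in electronic energy, comes too close to call in free energy.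

How often such an estimate holds was counted on some computed cases of the class; for further cases it may hold less often.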